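Let us take a case where somebody had to commit before any number was available. What could the forecaster see? The drawn structures, the bonds that change, the level and the medium. What could it not see? Any energy, any length, any bond order.

You can read the same drawing. The reactant is `C[C:9](C)([NH2:1])[CH2:4][CH:8]=O`, and the products are `C[C:9](C)=[CH2:4]` and `O=[CH:8][NH2:1]`. In the reactant C9 carries two methyl groups, the amino nitrogen N1 and the methylene carbon C4, and C4 is bonded to the aldehyde carbon C8. Set the reactant beside the products. N1-C8 forms. C4-C8 breaks. C9-N1 breaks. C9-C4 rises to a double bond. No hydrogen changes its place. The four reacting atoms N1, C9, C4 and C8 make a ring of four at the saddle point.

How did the reasoning go? The forecaster reasoned that a thermal four-centre process should carry a high barrier because orbital overlap in such a ring is poor. It reasoned that the substituents should soften this. The nitrogen lone pair was thought to be a good nucleophile toward the aldehyde carbon, and the two methyl groups were expected to stabilise positive charge growing on C9. The barrier was therefore expected somewhat below the value for an unsubstituted four-centre process. For the geometry, the forecaster argued that nitrogen attack should run ahead of the two cleavages, so the new bond to nitrogen should already be fairly short. The carbon-carbon bond being given up was expected to be clearly stretched. The forecaster judged that the fragmentation should be close to thermoneutral, and it inferred that the transition state should be central.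

Now the calculation, geometry before energy. The saddle point shows lengths of 1.55 Å for N1-C8 and 1.77 Å for C4-C8 and 2.06 Å for C9-N1 at the transition state. How far has each bond come? A word on conventions is needed here: the bond orders are of Wiberg's kind, in the IAO basis and the charges are IAO charges, at B3LYP-D3(BJ)/def2-SVP on the data set's geometries. On the forming bond, N1-C8 stands at 66% of its change in bond order at the transition state. On the two breaking bonds, C4-C8 stands at 37% of its change in bond order, and C9-N1 stands at 63% of its change in bond order. For all three bonds, on average the three forming and breaking bonds stand at 55% of their change in bond order. The calculation also gives a bond order of 1.21 for C9-C4.

How high is the saddle point? Before any energy, note that the level is B3LYP-D3/TZVP in the gas phase and the energies are given in electronic energy, unless something else is named; a barrier is counted from the reactant as the data set optimised it on its own. The energies are the RGD1 data set's own, at B3LYP-D3/TZVP; the set assigned the saddle point to this reaction with a trained classifier and reports no path followed from it at a DFT level; bond orders and charges are ours, at B3LYP-D3(BJ)/def2-SVP on the data set's geometries. The calculation gives a 52.3 kcal/mol barrier in electronic energy at B3LYP-D3/TZVP in the gas phase (above the reactant as the data set optimised it on its own). For the two sides it gives a reaction energy of 0.5 kcal/mol in electronic energy at B3LYP-D3/TZVP in the gas phase (between the molecules of the two sides, each as the data set optimised it on its own). For the back reaction it gives a reverse barrier of 51.8 kcal/mol in electronic energy at B3LYP-D3/TZVP in the gas phase (above the separate products, each as the data set optimised it on its own).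

Now go through the guesses one by one. On the barrier, the blind forecast of 48.0 kcal/mol for the barrier in electronic energy at B3LYP-D3/TZVP in the gas phase (above the reactant as the data set optimised it on its own) came out 4.3 kcal/mol too low. On the new bond to nitrogen, the blind forecast of 1.75 Å for N1-C8 at the transition state came out 0.20 Å too long. On the carbon-carbon bond, the forecast of 2.05 Å for C4-C8 came out 0.28 Å too long. On where the saddle point lies between the two sides, the blind forecast that the transition state would be central holds: the transition state is central.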